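Look at the two partners as drawn. The nitrone `C=C/[CH:4]=[N+:1](/C)[O-:6]` has a vinyl group and one hydrogen on C4, a methyl group and the positive charge on N1, and the negative charge on O6, which carries nothing else. The alkene `CC[C:5](C)=[CH2:8]` has two different ends: C5 holds a methyl and an ethyl group, and C8 holds two hydrogens. The nitrone offers C4 and O6 as its two ends, the alkene offers C5 and C8, and there are two ways to pair them.

Call C5 the substituted carbon. If it ends up on C4, the path is named substituted carbon at carbon, and C4-C5 and O6-C8 form: `C=C/[CH:4]=[N+:1](/C)[O-:6].CC[C:5](C)=[CH2:8]>>C=C[C@H:4]1[N:1](C)[O:6][CH2:8][C@@:5]1(C)CC`. If it ends up on O6, the path is named substituted carbon at oxygen, and C4-C8 and O6-C5 form: `C=C/[CH:4]=[N+:1](/C)[O-:6].CC[C:5](C)=[CH2:8]>>C=C[C@H:4]1[N:1](C)[O:6][C@@:5](C)(CC)[CH2:8]1`. Either way a ring of five atoms closes, built from C4, N1, O6 and the two alkene carbons. C4-N1 drops to a single bond, C5-C8 drops to a single bond, and the vinyl group is carried through as it stands.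

Each pairing comes in an endo and an exo form, which makes four paths with two sets of bonds. At carbon, the endo path ends in `C=C[C@H]1N(C)OC[C@@]1(C)CC` and the exo path in `C=C[C@@H]1N(C)OC[C@@]1(C)CC`. At oxygen, the endo path ends in `C=C[C@@H]1C[C@](C)(CC)ON1C` and the exo path in `C=C[C@H]1C[C@](C)(CC)ON1C`.

From the structures alone, the forecaster reasoned that placing C5 next to O6 would keep the methyl and ethyl groups away from C4. It argued that those alkyl groups would help C5 carry positive character while the bond to O6 developed. The forecaster expected that both paths at oxygen would therefore lie below both paths at carbon. The forecaster thought that endo would sit a little above exo within each pair, on the mistaken premise that the ethyl group should meet the methyl on N1 in the endo approach; in the endo paths as drawn, the methyl on C5 points towards N1 and the ethyl group points away. The forecaster expected that the barriers would rise from exo at oxygen through endo at oxygen and exo at carbon to endo at carbon.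

Here the level is ωB97M-V/def2-TZVP//B3LYP-D3(BJ)/def2-SVP in the gas phase, energies are told in electronic energy and a barrier is measured from the separated molecules, save where something else is named. The blind forecast that the barriers would rise in the order the exo substituted carbon at oxygen path, the endo substituted carbon at oxygen path, the exo substituted carbon at carbon path and the endo substituted carbon at carbon path holds as far as the calculation tells them apart: in rising order of the barrier in electronic energy above the separated molecules at ωB97M-V/def2-TZVP//B3LYP-D3(BJ)/def2-SVP in the gas phase: the exo substituted carbon at oxygen path, 15.9 kcal/mol, and the endo substituted carbon at oxygen path, 16.0 kcal/mol, about the same; the exo substituted carbon at carbon path, 21.5 kcal/mol, and the endo substituted carbon at carbon path, 21.6 kcal/mol, about the same.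

In the calculation, the barrier in electronic energy above the separated molecules at ωB97M-V/def2-TZVP//B3LYP-D3(BJ)/def2-SVP in the gas phase of the exo substituted carbon at oxygen path and that of the endo substituted carbon at oxygen path lie 0.1 kcal/mol apart, which counts as about the same. The exo substituted carbon at oxygen path and the endo substituted carbon at oxygen path lie too close to name a winner. Setting the two pairs side by side, the barrier in electronic energy above the separated molecules at ωB97M-V/def2-TZVP//B3LYP-D3(BJ)/def2-SVP in the gas phase of the exo substituted carbon at carbon path lies 5.6 kcal/mol above that of the exo substituted carbon at oxygen path. The remaining path comes in as well: the barrier in electronic energy above the separated molecules at ωB97M-V/def2-TZVP//B3LYP-D3(BJ)/def2-SVP in the gas phase of the endo substituted carbon at carbon path lies 5.7 kcal/mol above that of the exo substituted carbon at oxygen path.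

How far have the new bonds come at the transition states? Bond orders are Wiberg bond orders in the IAO basis, at B3LYP-D3(BJ)/def2-SVP. The transition state is central in all four paths.

Take the endo member of the oxygen pair. C4-C8 stands at 42% of its change in bond order at the transition state of the endo substituted carbon at oxygen path, and O6-C5 stands at 38% of its change in bond order. C4-C8 and O6-C5 are about equally far along at the transition state of the endo substituted carbon at oxygen path. That saddle point has a synchronicity of 0.95 at the transition state of the endo substituted carbon at oxygen path. Its exo partner comes next, and on average the two forming bonds stand at 40% of their change in bond order at the transition state of the exo substituted carbon at oxygen path. C4-C8 and O6-C5 are about equally far along at the transition state of the exo substituted carbon at oxygen path. The calculation assigns it a synchronicity of 0.95 at the transition state of the exo substituted carbon at oxygen path.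

In the carbon pair the partners are swapped, with C4 bonding to C5 and O6 bonding to C8. C4-C5 stands at 41% of its change in bond order at the transition state of the endo substituted carbon at carbon path, and O6-C8 stands at 46% of its change in bond order. O6-C8 and C4-C5 are about equally far along at the transition state of the endo substituted carbon at carbon path. This saddle point has a synchronicity of 0.95 at the transition state of the endo substituted carbon at carbon path. Now the exo member of the pair, where on average the two forming bonds stand at 43% of their change in bond order at the transition state of the exo substituted carbon at carbon path. O6-C8 and C4-C5 are about equally far along at the transition state of the exo substituted carbon at carbon path. Here the optimised structure comes with a synchronicity of 0.94 at the transition state of the exo substituted carbon at carbon path.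

Now to the products. In the calculation, in rising order of the reaction energy in electronic energy between the separate, relaxed molecules of the two sides at ωB97M-V/def2-TZVP//B3LYP-D3(BJ)/def2-SVP in the gas phase: the exo substituted carbon at oxygen path, -33.3 kcal/mol, and the endo substituted carbon at oxygen path, -32.8 kcal/mol, about the same; the exo substituted carbon at carbon path, -26.7 kcal/mol, and the endo substituted carbon at carbon path, -25.9 kcal/mol, about the same.

Does the reaction energy go along with the barrier here?

Among the four paths, in every pair that differs in both, the lower barrier in electronic energy above the separated molecules at ωB97M-V/def2-TZVP//B3LYP-D3(BJ)/def2-SVP in the gas phase goes with the lower reaction energy between the separate, relaxed molecules of the two sides.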